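Let me read the structures before anything else. One partner is `CC[C:2]#[N+:4][CH2-:8]`. An ethyl group sits on C2. C2 is triple-bonded to N4, and N4 carries the positive charge. N4 also holds C8, a methylene end with the negative charge and two hydrogens. The other partner is `CS[C:7]#[CH:5]`. A methylthio group sits on C7, and C5 carries one hydrogen. C5-C7 is a triple bond. That gives me four reacting carbons: C2 and C8 in one molecule, C5 and C7 in the other.

Each end of one molecule must bond to an end of the other. I see two ways to pair them. Here is one: `CC[C:2]#[N+:4][CH2-:8].CS[C:7]#[CH:5]>>CC[C:2]1=[N:4][CH2:8][C:7](SC)=[CH:5]1`. In this pairing C2-C5 forms and C8-C7 forms. This is the substituted carbon at unsubstituted carbon path. Here is the other: `CC[C:2]#[N+:4][CH2-:8].CS[C:7]#[CH:5]>>CC[C:2]1=[N:4][CH2:8][CH:5]=[C:7]1SC`. In this pairing C2-C7 forms and C8-C5 forms. This is the substituted carbon at substituted carbon path. Two bonds form on each path. Each product holds a five-membered ring. In the product with C2-C7, the ethyl-bearing carbon and the sulfur-bearing carbon are neighbours in the ring. In the other product, C5 stands between them.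

Which pairing should have the lower barrier? The forecaster thought that C2 would be bent and carbene-like. It reasoned that C2 would hold the largest share of the highest occupied orbital. The forecaster reasoned that the lone pair on sulfur would push occupied-orbital density onto the far carbon, C5. It reasoned that sulfur would also stabilize negative charge developing on C7. The forecaster reasoned that pairing C2 with C7 would put the ethyl and methylthio groups on adjacent forming centers. It thought that this pairing would also join the most reactive carbon of the dipole to the carbon with the least occupied-orbital density. The forecaster argued that pairing C2 with C5 would join the carbene-like carbon to the richest carbon of the triple bond and would push the two substituents apart in the ring. The forecaster judged that a C8 bearing hydrogens alone could close onto C7 at small penalty. The forecaster expected that the substituted carbon at unsubstituted carbon path would have the lower barrier.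

Unless something else is named, barriers are counted from the separated molecules and given in electronic energy, in the gas phase, at ωB97M-V/def2-TZVP//B3LYP-D3(BJ)/def2-SVP. On the two barriers, the blind forecast that the substituted carbon at unsubstituted carbon path would have the lower barrier does not hold: the barrier in electronic energy above the separated molecules at ωB97M-V/def2-TZVP//B3LYP-D3(BJ)/def2-SVP in the gas phase on the substituted carbon at substituted carbon path, 3.8 kcal/mol, and that on the substituted carbon at unsubstituted carbon path, 4.6 kcal/mol, are about the same.

I fix the gap next. In the calculation, the barrier in electronic energy above the separated molecules at ωB97M-V/def2-TZVP//B3LYP-D3(BJ)/def2-SVP in the gas phase of the substituted carbon at unsubstituted carbon path and that of the substituted carbon at substituted carbon path lie 0.8 kcal/mol apart, which counts as about the same. The substituted carbon at substituted carbon path and the substituted carbon at unsubstituted carbon path lie too close to name a winner.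

Now the transition states. The bond orders are of Wiberg's kind, in the IAO basis, at B3LYP-D3(BJ)/def2-SVP. How far have the new bonds come? I take the substituted carbon at substituted carbon path and look at C2-C7 and C8-C5. C2-C7 has made 16% of its change in bond order at the transition state of the substituted carbon at substituted carbon path, and C8-C5 has made 20% of its change in bond order. I turn to the substituted carbon at unsubstituted carbon path, with C2-C5 and C8-C7 to look at. C2-C5 has made 18% of its change in bond order at the transition state of the substituted carbon at unsubstituted carbon path, and C8-C7 has made 14% of its change in bond order.

Where do these saddle points stand along the way? The transition state is early in both paths. How do the two compare overall? The two paths are about the same in the mean share of their change in bond order that the two forming bonds have made and the synchronicity, all at the transition state.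

I still owe the far end of each path. For the products, the reaction energy in electronic energy between the separate, relaxed molecules of the two sides at ωB97M-V/def2-TZVP//B3LYP-D3(BJ)/def2-SVP in the gas phase on the substituted carbon at substituted carbon path, -99.2 kcal/mol, and that on the substituted carbon at unsubstituted carbon path, -100.1 kcal/mol, are about the same.

One check remains: the same two barriers at the level of the geometries. Computed this way, the barrier in electronic energy above the separated molecules at B3LYP-D3(BJ)/def2-SVP in the gas phase on the substituted carbon at substituted carbon path, 1.2 kcal/mol, and that on the substituted carbon at unsubstituted carbon path, 1.6 kcal/mol, are about the same.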